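The forecaster saw the structures, the bonds that change, the level, the medium and what was asked. It saw no number of the calculation. The step as drawn is `Cl/[CH:2]=[CH:9]/[CH:3]=[O:1].C1C[CH:7]=[CH:4]O1>>Cl[C@@H:2]1[CH:9]=[CH:3][O:1][C@H:4]2OCC[C@@H:7]12`. As drawn, from left to right, this step is a hetero-Diels-Alder reaction of a heterodiene with an alkene. Partner A is `[O:1]=[CH:3]/[CH:9]=[CH:2]/Cl`, which bears O1, C2, C3 and C9, and partner B is `[CH:7]1=[CH:4]OCC1`, which bears C4 and C7.

In partner A, C2 bears the chlorine and is joined to C9, C9 is joined to C3, and C3 carries O1 as an aldehyde group. Partner B is a five-membered ring in which C4 bears the ring oxygen and C7 bears a methylene neighbour. As drawn, two bonds form, C2-C7 and O1-C4. C2-C9, C3-O1 and C7-C4 each drop to a single bond, and C9-C3 rises to a double bond.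

The forecaster reasoned that the chlorine and the carbonyl would make C2 the most electrophilic site. It reasoned that the ring oxygen of partner B would push density onto C7 and that C4 would tolerate positive charge. Electron flow was expected from C7 into C2, and O1-C4 was expected to close as a consequence. The forecaster argued that this polarization should make the transition state strongly asynchronous. It expected C2-C7 to be well along and O1-C4 to be much longer. The forecaster concluded that the transition state would be central overall because one bond would be advanced and the other would not. The forecaster thought the chlorine would raise electrophilicity and would add some cost at C2. It expected the complex of the two partners to gain some binding already, and it guessed a barrier counted from that complex.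

The calculation locates a saddle point of the exo shape, in which the reacting atoms form a ring of six atoms. This structure has a single imaginary frequency of 449i cm-1, and the path has a single stage. For the new carbon-carbon bond, the optimised geometry has a C2-C7 distance of 2.07 Å at the transition state; the forecast of 2.05 Å for C2-C7 came out 0.02 Å too short, which counts as a hit. The new bond to oxygen comes next, with an O1-C4 distance of 2.27 Å. The forecast of 2.60 Å for O1-C4 came out 0.33 Å too long. Where the path finishes, the two distances stand as a C2-C7 distance of 1.53 Å at the product end of the path and an O1-C4 distance of 1.40 Å.

How far have the bonds come at the saddle point? For this question, the charges are IAO charges and the bond orders are of Wiberg's kind, in the IAO basis, at B3LYP-D3(BJ)/def2-SVP. The forming bonds appear as C2-C7 with a bond order of 0.46 at the transition state and O1-C4 with a bond order of 0.20. Within partner A the computed values are C9-C3 with a bond order of 1.34, C2-C9 with a bond order of 1.37 and C3-O1 with a bond order of 1.55, and partner B has C7-C4 with a bond order of 1.36. In terms of progress, C2-C7 has made 47% of its change in bond order, and O1-C4 has made 21% of its change in bond order. On average the two forming bonds stand at 34% of their change in bond order. The blind forecast that the transition state would be central does not hold: this is an early transition state.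

The motion at the saddle point adds a further view: of the stretching of the two forming bonds in the imaginary mode, C2-C7 makes up 79%. Along the computed path, along the path C2-C7 changes before O1-C4.

Charge passes between the two molecules as well. Partner A has taken up 0.29 e of charge at the transition state, and partner B has given up 0.29 e of charge at the transition state. Atom O1 carries -0.39 e on O1 at the reactant end of the path and then -0.47 e on O1 at the transition state. Atom C4 carries 0.05 e on C4 at the reactant end of the path and then 0.17 e on C4 at the transition state. The frontier orbitals of the separate partners include the HOMO of partner B at -5.8 eV at B3LYP-D3(BJ)/def2-SVP and the LUMO of partner A at -2.3 eV at B3LYP-D3(BJ)/def2-SVP. The gap from the HOMO of partner A to the LUMO of partner B at B3LYP-D3(BJ)/def2-SVP, 8.1 eV, is larger than the gap from the HOMO of partner B to the LUMO of partner A at B3LYP-D3(BJ)/def2-SVP, 3.5 eV.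

The energies remain. Unless a figure says otherwise, here the level is PBE0-D3(BJ)/def2-TZVP//B3LYP-D3(BJ)/def2-SVP in the gas phase, energies are told in electronic energy and a barrier is measured from the complex of the two partners, save where something else is named. The cost of bringing each partner to its saddle-point geometry comes first: the electronic distortion energy of partner B at B3LYP-D3(BJ)/def2-SVP in the gas phase, 8.3 kcal/mol, is smaller than that of partner A, 17.6 kcal/mol. Against that cost stands an electronic interaction energy of -15.1 kcal/mol between the two distorted partners at the transition state at B3LYP-D3(BJ)/def2-SVP in the gas phase. For the step as a whole, the calculation has a reaction energy of -32.5 kcal/mol at PBE0-D3(BJ)/def2-TZVP//B3LYP-D3(BJ)/def2-SVP in the gas phase, in electronic energy, between the minima at the two ends of the path.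

Five levels can now be set side by side for the climb itself. With the saddle point and the minima on both sides kept as optimised at B3LYP-D3(BJ)/def2-SVP, the barrier in electronic energy above the complex of the two partners in the gas phase comes to 18.2 kcal/mol at B3LYP-D3(BJ)/def2-SVP, 17.3 kcal/mol at B3LYP-D3(BJ)/6-31G(d), 20.7 kcal/mol at M06-2X/6-311+G(d,p), 21.6 kcal/mol at ωB97X-D/def2-SVP and 16.6 kcal/mol at PBE0-D3(BJ)/def2-TZVP. The blind forecast of 17.0 kcal/mol for the barrier in electronic energy above the complex of the two partners at PBE0-D3(BJ)/def2-TZVP//B3LYP-D3(BJ)/def2-SVP in the gas phase came out 0.4 kcal/mol too high, which counts as a hit.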